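`C/[CH:8]=[N+:9](/C)[O-:5].c1cc(C[C:7]#[CH:3])co1>>C[C@H:8]1[N:9](C)[O:5][C:7](Cc2ccoc2)=[CH:3]1`

`C/[CH:8]=[N+:9](/C)[O-:5].FC(F)(F)OC[C:7]#[CH:3]>>C[C@H:8]1[N:9](C)[O:5][C:7](COC(F)(F)F)=[CH:3]1`

Read from left to right, both reactions drawn here are of one class: each is a 1,3-dipolar cycloaddition of a nitrone to an alkyne.

What stays the same in both reactions is the nitrone and the reacting end of its partner. The nitrone has a methyl group and one hydrogen on C8 and a methyl group on N9; C8 and N9 share a double bond, N9 carries the formal positive charge and O5 the formal negative charge. The partner in each case is a terminal alkyne: C3 bears the hydrogen, and C7 bears a methylene carbon. In the 3-furyl member and in the trifluoromethoxy member alike, two bonds form, C8-C3 and O5-C7, and no bond breaks as drawn. C8-N9 drops to a single bond, and C3-C7, a triple bond in the alkyne, is a double bond in the product. The one group that is changed stands on the methylene carbon, one atom away from C7. In the 3-furyl member it is a furan ring of five atoms, attached through a ring carbon; in the trifluoromethoxy member it is an oxygen bonded to a carbon with three fluorines. Each product is a neutral ring of five atoms, O5, N9, C8, C3 and C7, with methyl groups on C8 and N9, and with the methylene carbon and its group on C7.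

Gaps of 1.0 kcal/mol or less are left uncalled; electronic energy and the gas phase apply to every barrier here; the energies at both levels rest on the geometries optimised at B3LYP-D3(BJ)/def2-SVP; the two barriers have the same kind of zero: the separated molecules. The 3-furyl member comes to a barrier of 7.5 kcal/mol at B3LYP-D3(BJ)/def2-SVP, the trifluoromethoxy member to one of 5.2 kcal/mol: the trifluoromethoxy member has the lower barrier, by 2.3 kcal/mol. At ωB97M-V/def2-TZVP, the 3-furyl member has a barrier of 13.3 kcal/mol and the trifluoromethoxy member one of 10.5 kcal/mol: the two lie 2.8 kcal/mol apart, and the trifluoromethoxy member has the lower barrier. The 3-furyl member's barrier moves by +5.8 kcal/mol from B3LYP-D3(BJ)/def2-SVP to ωB97M-V/def2-TZVP, the trifluoromethoxy member's by +5.3 kcal/mol; with its sign, as the trifluoromethoxy member's barrier less the 3-furyl member's, the gap reads -2.3 kcal/mol and then -2.8 kcal/mol: a move of 0.5 kcal/mol. Taking the counted pairs of the class together, 326 pairs of 329 reactions, barriers move by 4.8 kcal/mol in the median, gaps by 0.5 kcal/mol, each taken without its sign; in eight of ten pairs the gap moves by 0.9 kcal/mol at most; the order that is called at B3LYP-D3(BJ)/def2-SVP, in 221 pairs, stands at ωB97M-V/def2-TZVP in 181, is turned round in 1 and is too close to call in 39; this pair is among those counted. When a further pair of the class is taken up, the gap at B3LYP-D3(BJ)/def2-SVP stands for the gap at ωB97M-V/def2-TZVP, give or take 0.9 kcal/mol in eight cases of ten; against a gap's 0.5 kcal/mol, a barrier's own median move is 4.8 kcal/mol: twice as much or more; these numbers leave aside how near either level comes to the truth. Worked on this pair: a move of 0.5 kcal/mol, within the allowance of 0.9 kcal/mol; the order of the two holds, with the trifluoromethoxy member the lower at B3LYP-D3(BJ)/def2-SVP as at ωB97M-V/def2-TZVP.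

How often such an estimate holds was counted on some computed cases of the class; for further cases it may hold less often.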